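`CC(=O)c1ccc([C:3](=[O:1])[SiH3:2])cc1`

Si2-O1 forms and Si2-C3 breaks in this step, as drawn: `CC(=O)c1ccc([C:3](=[O:1])[SiH3:2])cc1>>CC(=O)c1ccc([C:3][O:1][SiH3:2])cc1`.

As drawn, from left to right, this step is a 1,2-shift of silicon from carbon to oxygen in an acylsilane.

The reactant is a benzene ring with two groups on opposite ring carbons. One is an acetyl group, a ketone carbonyl with a methyl group on its carbon. The other is the acylsilane group. Its carbonyl carbon, C3, has three neighbours: the ring carbon, O1 through a double bond, and Si2, which bears three hydrogens. Across the arrow, C3-O1 drops to a single bond. In the product, O1 has two neighbours, C3 and Si2, each held by a single bond, and the silyl group is now attached through oxygen. C3 keeps the ring carbon and O1 as its two neighbours and carries no hydrogen, and that makes it a carbene carbon, drawn without a formal charge.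

Barriers are told in electronic energy, at B3LYP-D3(BJ)/def2-SVP; a solvent model enters by single points alone, on the geometries optimised in the gas phase; a barrier is counted from the reactant at its lowest located minimum.

The barrier of this step is 35.7 kcal/mol in the gas phase, 36.2 kcal/mol in a conductor-like polarizable continuum model of toluene; that makes a shift of +0.5 kcal/mol.

Across the 105 steps counted in this class, this change of medium moves the barrier by +0.5 kcal/mol in the median; +0.1 kcal/mol to +0.9 kcal/mol covers eight of ten steps; this step belongs to those counted and lies within that span.

Should a further step of the class come up, add 0.5 kcal/mol to the value in the gas phase, and the result estimates that step's barrier in the conductor-like model of toluene; the margin on that is 0.4 kcal/mol, the span's greatest distance from the median; the margin takes up the spread of the shift: how near a continuum model comes to a real solvent is another matter; with 0.4 kcal/mol of margin on 0.5 kcal/mol, eight cases of ten share the sign of the shift, while its size runs from +0.1 kcal/mol to +0.9 kcal/mol.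

For the step at hand, 35.7 kcal/mol plus 0.5 kcal/mol gives 36.2 kcal/mol, the very value computed in the conductor-like model of toluene, to the tenth; the barrier in the gas phase, left as it is, lies 0.5 kcal/mol from the value computed in the conductor-like model of toluene.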